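What does the step `CC(=O)OC[C:8](=[CH2:2])[N-:5][N+:4]#[C:1]C>>CC(=O)OC[C:8]1=[N:5][N:4]=[C:1](C)[CH2:2]1` make of its open chain, and what margin belongs to a further step of its class?

On the reactant side, C8 carries an acetoxymethyl group and N5, and it is double-bonded to C2, a terminal methylene. C1 carries a methyl group and is triple-bonded to N4. N5 bears a formal negative charge, N4 bears a formal positive charge, and these two nitrogens are directly bonded to each other.

As drawn, from left to right, this step is a 1,5-electrocyclisation of an N-vinyl nitrile imine.

Each side is a single molecule, and both have the same atoms. The new bond is C1-C2, which joins the methyl-bearing carbon to the methylene end of the chain. As drawn, no bond breaks. C8-C2 drops to a single bond, and N5-C8 rises to a double bond. C1-N4, a triple bond in the reactant, is a double bond in the product. The product is a neutral five-membered ring, and the two formal charges of the reactant are absent from it. In this ring, N5 and N4 stand side by side between C8 and C1, and C2 is the ring's methylene, bonded to both C1 and C8.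

The comparison is of electronic energies in the gas phase; a reaction energy is the difference between the reactant and the product, each at its lowest located minimum; only the level of the energy changes: the geometries are those of B3LYP-D3(BJ)/def2-SVP.

This step's reaction energy is -44.8 kcal/mol at M06-2X/def2-TZVP and -50.5 kcal/mol at ωB97M-V/def2-TZVP, a shift of -5.7 kcal/mol.

In this class, with 133 steps counted, the median shift is -5.8 kcal/mol, with eight of ten between -6.5 kcal/mol and -5.1 kcal/mol; this step is among those counted and lies inside that span.

Given a further step of the class, the class's rule gives its reaction energy at ωB97M-V/def2-TZVP as the one at M06-2X/def2-TZVP less 5.8 kcal/mol, allowing 0.7 kcal/mol, that span's farthest reach from its median; it is the shift's spread that the margin measures: how near either level comes to the true value is another matter.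

Worked on this step, -44.8 kcal/mol less 5.8 kcal/mol makes -50.6 kcal/mol, where ωB97M-V/def2-TZVP gives -50.5 kcal/mol; the difference, 0.1 kcal/mol, is inside the margin.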